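Look first at what sits on the reacting atoms. In the diene `[CH2:2]=[CH:8][C:4](=[CH2:3])Br` the bromine stands on C4, an inner carbon, and the two ends, C2 and C3, are plain methylene groups. In the aldehyde `C[CH:5]=[O:6]` the carbonyl carbon C5 bears a methyl group and a hydrogen, and O6 bears nothing. Which bonds must appear? C2-C5 forms and C3-O6 forms, so a ring closes. C8-C4 rises to a double bond. C2-C8 drops to a single bond, C4-C3 drops to a single bond, and C5-O6 drops to a single bond. The product is `C[C@H]1CC=C(Br)CO1`. At the transition state the reacting atoms form a ring of six atoms, in the endo shape.

How high would you place the barrier from the drawing alone? The forecaster reasoned that the bromine should make the diene a slightly poorer partner. It thought the methyl group on the aldehyde would also work against the reaction. The forecaster judged that an uncatalysed addition of a simple aldehyde to such a diene should be slow. For the reaction energy, the forecaster argued that trading two pi bonds for two sigma bonds should pay. It reasoned that the sturdy carbonyl pi bond should keep the payoff under that of an all-carbon case.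

Now you need a convention: what follows is electronic energy at ωB97M-V/def2-TZVP on geometries from B3LYP-D3(BJ)/def2-SVP in the gas phase wherever nothing else is named, with each barrier counted from the separated molecules. For this saddle point the calculation finds a barrier of 27.5 kcal/mol in electronic energy above the separated molecules at ωB97M-V/def2-TZVP//B3LYP-D3(BJ)/def2-SVP in the gas phase. The blind forecast of 28.0 kcal/mol for the barrier in electronic energy above the separated molecules at ωB97M-V/def2-TZVP//B3LYP-D3(BJ)/def2-SVP in the gas phase came out 0.5 kcal/mol too high, which counts as a hit. On the energy of the whole step, the blind forecast of -22.0 kcal/mol for the reaction energy in electronic energy between the separate, relaxed molecules of the two sides at ωB97M-V/def2-TZVP//B3LYP-D3(BJ)/def2-SVP in the gas phase came out 6.2 kcal/mol too high.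

What else can you call the barrier? Start with the kind of energy. Zero-point energy is the vibrational energy that a molecule keeps even in its lowest vibrational state. With it included you get a barrier of 30.0 kcal/mol in electronic energy with zero-point energy above the separated molecules at ωB97M-V/def2-TZVP//B3LYP-D3(BJ)/def2-SVP in the gas phase. The next kind is a barrier of 28.9 kcal/mol in enthalpy above the separated molecules at ωB97M-V/def2-TZVP//B3LYP-D3(BJ)/def2-SVP in the gas phase. Then comes a barrier of 43.1 kcal/mol in free energy (harmonic, 1 atm) above the separated molecules at ωB97M-V/def2-TZVP//B3LYP-D3(BJ)/def2-SVP in the gas phase. Treat the low modes differently and you have a barrier of 43.3 kcal/mol in free energy (low modes after Grimme, 1 atm) above the separated molecules at ωB97M-V/def2-TZVP//B3LYP-D3(BJ)/def2-SVP in the gas phase. Change the standard state and you quote a barrier of 41.2 kcal/mol in free energy (harmonic, 1 M) above the separated molecules at ωB97M-V/def2-TZVP//B3LYP-D3(BJ)/def2-SVP in the gas phase.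

And the level of theory? Here, keeping the structures of the saddle point and of the minima on both sides as B3LYP-D3(BJ)/def2-SVP gave them, the barrier in electronic energy above the separated molecules in the gas phase is 22.0 kcal/mol at B3LYP-D3(BJ)/def2-SVP, 27.9 kcal/mol at B3LYP/6-31G(d), 20.8 kcal/mol at B3LYP-D3(BJ)/6-31G(d), 22.4 kcal/mol at PBE0-D3(BJ)/def2-TZVP and 27.5 kcal/mol at ωB97M-V/def2-TZVP. Against the geometry's own level, going from B3LYP-D3(BJ)/def2-SVP to B3LYP/6-31G(d)//B3LYP-D3(BJ)/def2-SVP, in electronic energy in the gas phase, raises the barrier, counted from the separated molecules, by 5.9 kcal/mol. With the dispersion term kept, going from B3LYP-D3(BJ)/def2-SVP to B3LYP-D3(BJ)/6-31G(d)//B3LYP-D3(BJ)/def2-SVP, in electronic energy in the gas phase, lowers the barrier, counted from the separated molecules, by 1.1 kcal/mol. Finally, going from B3LYP-D3(BJ)/def2-SVP to PBE0-D3(BJ)/def2-TZVP//B3LYP-D3(BJ)/def2-SVP, in electronic energy in the gas phase, moves the barrier, counted from the separated molecules, by 0.4 kcal/mol, which counts as about the same.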